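The bonds at issue in `CO[C:8]([O:9][C@@H:2](c1cccc([N+](=O)[O-])c1)[CH:1]=[CH2:5])=[CH2:3]>>CO[C:8](=[O:9])[CH2:3][CH2:5]/[CH:1]=[CH:2]/c1cccc([N+](=O)[O-])c1` are C3-C5, which forms, and O9-C2, which breaks. As drawn, from left to right, this step is a Claisen-type [3,3]-sigmatropic rearrangement of an allyl vinyl or allyl aryl ether, sulfide or amine. C3 is the methylene end of the double bond at C8, and C8 also bears the methoxy group and O9. C5 is the methylene end of the vinyl group on C2, and C2 carries the nitrophenyl ring. In the drawn product, C8-O9 rises to a double bond, C3-C8 drops to a single bond, C2-C1 rises to a double bond and C1-C5 drops to a single bond.

The saddle point and the minima on both sides were optimised at B3LYP-D3(BJ)/def2-SVP, and each of the other levels discussed in this case is a single point on those geometries. At the saddle point the reacting atoms form a ring of six atoms, lying roughly as in the chair form of cyclohexane. Three questions stay open for this one saddle point. What barrier does each level assign to it? What reaction energy does each level assign to the step? How far does each barrier stand from the value at the level of the geometry?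

As a convention for what follows, unless something else is named, barriers are counted from the reactant at its lowest located minimum and given in electronic energy, in the gas phase, at B3LYP-D3(BJ)/def2-SVP. On the optimised structures, the calculation arrives at a 17.2 kcal/mol barrier at B3LYP-D3(BJ)/def2-SVP in the gas phase, in electronic energy, above the reactant at its lowest located minimum. Taking the single points in turn, the series opens with a 16.7 kcal/mol barrier at B3LYP/6-31G(d)//B3LYP-D3(BJ)/def2-SVP in the gas phase, in electronic energy, above the reactant at its lowest located minimum. The next functional brings a 23.1 kcal/mol barrier at M06-2X/6-311+G(d,p)//B3LYP-D3(BJ)/def2-SVP in the gas phase, in electronic energy, above the reactant at its lowest located minimum. One further functional appears with two basis sets. The first of these pairings yields a 23.9 kcal/mol barrier at ωB97X-D/def2-SVP//B3LYP-D3(BJ)/def2-SVP in the gas phase, in electronic energy, above the reactant at its lowest located minimum. The second yields a 22.3 kcal/mol barrier at ωB97X-D/def2-TZVP//B3LYP-D3(BJ)/def2-SVP in the gas phase, in electronic energy, above the reactant at its lowest located minimum.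

What of the two ends of the path? For the step from reactant to product, the computed value is a reaction energy of -40.0 kcal/mol at B3LYP-D3(BJ)/def2-SVP in the gas phase, in electronic energy, between the reactant and the product, each at its lowest located minimum. The single points, in the same order, open with a reaction energy of -43.0 kcal/mol at B3LYP/6-31G(d)//B3LYP-D3(BJ)/def2-SVP in the gas phase, in electronic energy, between the reactant and the product, each at its lowest located minimum. Next stands a reaction energy of -37.9 kcal/mol at M06-2X/6-311+G(d,p)//B3LYP-D3(BJ)/def2-SVP in the gas phase, in electronic energy, between the reactant and the product, each at its lowest located minimum. The two remaining entries are a reaction energy of -41.1 kcal/mol at ωB97X-D/def2-SVP//B3LYP-D3(BJ)/def2-SVP in the gas phase, in electronic energy, between the reactant and the product, each at its lowest located minimum and a reaction energy of -40.5 kcal/mol at ωB97X-D/def2-TZVP//B3LYP-D3(BJ)/def2-SVP in the gas phase, in electronic energy, between the reactant and the product, each at its lowest located minimum.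

The barriers can now be set beside the value at the level of the geometry, in the same order. To begin, set against B3LYP-D3(BJ)/def2-SVP, B3LYP/6-31G(d)//B3LYP-D3(BJ)/def2-SVP moves the barrier, counted from the reactant at its lowest located minimum, by 0.5 kcal/mol: the two values count as about the same; both barriers are in electronic energy in the gas phase. For the next functional, set against B3LYP-D3(BJ)/def2-SVP, M06-2X/6-311+G(d,p)//B3LYP-D3(BJ)/def2-SVP raises the barrier, counted from the reactant at its lowest located minimum, by 5.9 kcal/mol; both barriers are in electronic energy in the gas phase. With the third functional and its first basis set, set against B3LYP-D3(BJ)/def2-SVP, ωB97X-D/def2-SVP//B3LYP-D3(BJ)/def2-SVP raises the barrier, counted from the reactant at its lowest located minimum, by 6.7 kcal/mol; both barriers are in electronic energy in the gas phase. With its second basis set, set against B3LYP-D3(BJ)/def2-SVP, ωB97X-D/def2-TZVP//B3LYP-D3(BJ)/def2-SVP raises the barrier, counted from the reactant at its lowest located minimum, by 5.1 kcal/mol; both barriers are in electronic energy in the gas phase.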